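Start with what is drawn in `[H]/N=[C:9](\C=C)[N+:2]#[C-:6]`. C9 is an imine carbon: it carries a double bond to a nitrogen that bears one hydrogen, a vinyl group, and the isocyano group, attached through its nitrogen N2. The terminal carbon C6 carries the formal negative charge and N2 the formal positive one. In the product `[H]/N=[C:9](\C=C)[C:6]#[N:2]` the same two atoms are still joined to each other, but the group has turned round and now hangs on C9 through its carbon, as a cyano group with no formal charges.

Only a short list of changes is needed for that. C9-N2 breaks and C9-C6 forms, while the vinyl group and the imine stay as drawn. At the saddle point the reacting atoms C9, N2 and C6 form a ring of three atoms. Nothing else in the molecule has to move its bonds.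

The geometries of the saddle point and of the minima on both sides come from one level only, and the other levels are single points on them. For the convention, the level is B3LYP-D3(BJ)/def2-SVP in the gas phase and the energies are given in electronic energy, unless something else is named; a barrier is counted from the minimum at the reactant end of the path.

What a chemist wants from this is a barrier to quote. How far does the number depend on the level named beside it? What does the dispersion term do to it, and what does the change to the other level do?

On the dispersion term, at B3LYP-D3(BJ)/def2-SVP, in electronic energy, the D3(BJ) dispersion term moves the barrier, counted from the minimum at the reactant end of the path, by 0.3 kcal/mol, which counts as about the same. For the remaining level, going from B3LYP-D3(BJ)/def2-SVP to ωB97M-V/def2-TZVP//B3LYP-D3(BJ)/def2-SVP, in electronic energy in the gas phase, lowers the barrier, counted from the minimum at the reactant end of the path, by 5.2 kcal/mol.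

Now the barriers themselves: with the saddle point and the minima on both sides kept as optimised at B3LYP-D3(BJ)/def2-SVP, the barrier in electronic energy above the minimum at the reactant end of the path in the gas phase comes to 41.4 kcal/mol at B3LYP-D3(BJ)/def2-SVP, 41.1 kcal/mol at B3LYP/def2-SVP and 36.2 kcal/mol at ωB97M-V/def2-TZVP.

What about the energy of the whole step, from isocyano to cyano compound? The geometry's own level gives a reaction energy in electronic energy between the minima at the two ends of the path at B3LYP-D3(BJ)/def2-SVP in the gas phase that comes to -15.1 kcal/mol. Leaving out the dispersion term gives a reaction energy in electronic energy between the minima at the two ends of the path at B3LYP/def2-SVP//B3LYP-D3(BJ)/def2-SVP in the gas phase that comes to -15.4 kcal/mol. The third level yields a reaction energy in electronic energy between the minima at the two ends of the path at ωB97M-V/def2-TZVP//B3LYP-D3(BJ)/def2-SVP in the gas phase that comes to -15.0 kcal/mol.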